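`COC(=O)O[C:5]1=[C:2](F)[C:9](=[O:7])[C:4](=[O:3])[O:6]1>>COC(=O)O[C:5]([C:2](F)=[C:9]=[O:7])=[O:6].[C-:4]#[O+:3]`

`Fc1ccc([C:5]2=[C:2](F)[C:9](=[O:7])[C:4](=[O:3])[O:6]2)cc1>>[O+:3]#[C-:4].Fc1ccc([C:5](=[O:6])[C:2](F)=[C:9]=[O:7])cc1`

Taken from left to right as drawn, each of the two reactions is a loss of carbon monoxide from a furan-2,3-dione to an alpha-oxoketene.

Start with what both reactions share, noted once. In the methoxycarbonyloxy member and the 4-fluorophenyl member alike, the left-hand side is one molecule built on a five-membered ring, and the right-hand side is two molecules. The ring runs C5, C2, C9, C4, O6 and back to C5. C2 carries the fluorine, and C2-C5 is the ring's carbon-carbon double bond. C9 carries O7 and C4 carries O3, both as carbonyl oxygens. On the right-hand side stand carbon monoxide, made of C4 and O3, and an open chain: O6 on C5, then C2, then the ketene end C9 and O7.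

Two bonds break, O6-C4 and C4-C9, and C4 keeps O3 as its one partner. No pair of atoms is bonded on the right that is unbonded on the left; the new bonds are multiple ones. O6-C5 rises to a double bond, C9-C2 rises to a double bond, and C4-O3 rises to a triple bond. C2-C5 drops to a single bond.

The one group that changes is the one on C5. The methoxycarbonyloxy member has it bound through an oxygen, the 4-fluorophenyl member through a ring carbon. On both sides of each reaction it sits directly on C5, an atom whose bonds change. O6 and C2 are its next neighbours. Neither broken bond touches C5: O6-C4 starts at O6, and C4-C9 lies across the ring.

Both reaction energies are defined alike: the difference between the separate, relaxed molecules of the two sides, with the left-hand side subtracted; a difference of 1.0 kcal/mol or less is too close to call; above that, the lower reaction energy is the more negative or less positive one; the structures of reactants and products were optimised once, in the gas phase, and both media use them; the level B3LYP-D3(BJ)/def2-SVP and electronic energy are common to the four reaction energies.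

The reaction energies in the gas phase are 16.5 kcal/mol (the methoxycarbonyloxy member) and 31.2 kcal/mol (the 4-fluorophenyl member); the two differ by 14.7 kcal/mol, with the methoxycarbonyloxy member the lower.

For the reaction energy in a conductor-like polarizable continuum model of toluene the calculation returns 17.1 kcal/mol for the methoxycarbonyloxy member and 32.5 kcal/mol for the 4-fluorophenyl member; the two differ by 15.4 kcal/mol, with the methoxycarbonyloxy member the lower.

The difference, the 4-fluorophenyl member's reaction energy less the methoxycarbonyloxy member's, is itself a reaction energy: that of a formal exchange, the 4-fluorophenyl member's reaction run forwards and the methoxycarbonyloxy member's run backwards.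

Between the gas phase and the conductor-like model of toluene the shifts in reaction energy are +0.6 kcal/mol for the methoxycarbonyloxy member, +1.3 kcal/mol for the 4-fluorophenyl member; the difference between the two changes by 0.7 kcal/mol, from +14.7 kcal/mol to +15.4 kcal/mol.

The count for this class covers 387 pairs built from 281 reactions: a pair's difference changes by a median of 0.2 kcal/mol, against 1.0 kcal/mol for a reaction energy alone, both as sizes; in eight pairs out of ten the change is 0.5 kcal/mol or less; 227 pairs can be ranked in the gas phase, and in the conductor-like model of toluene the ranking is unchanged in 221, reversed in none and lost, as too close, in 6; the pairs counted for the class include this pair.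

For one more pair from the class, the difference in the conductor-like model of toluene can be put equal to the one in the gas phase, a rule that is off by 0.5 kcal/mol or less eight times out of ten; the ranking is kept in 221 of 227 ranked pairs; a difference changes by 0.2 kcal/mol in the median, a reaction energy on its own shifts by 1.0 kcal/mol: at least twice as much; what is measured is the change of medium, not the error of the continuum model.

This pair's own difference changes by 0.7 kcal/mol between the two settings, outside the rule's 0.5 kcal/mol; the methoxycarbonyloxy member stays the lower member, in the gas phase and in the conductor-like model of toluene.

How often such an estimate holds was counted on some computed cases of the class; for further cases it may hold less often.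

With the geometries unchanged, a better level, ωB97M-V/def2-TZVP, gives gas-phase reaction energies of +9.7 kcal/mol for the methoxycarbonyloxy member and +23.2 kcal/mol for the 4-fluorophenyl member.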